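Look at the two molecules as drawn before you think of any energy. The diene is `CO[c:9]1[cH:7][cH:6]o[cH:3]1`, a five-membered ring with one oxygen atom. Its methoxy group sits on C9, and C9 is the neighbour of C3. The other partner is `[CH2:5]=[CH:1]C=O`, whose aldehyde group hangs on C1, while C5 is a plain methylene end.

Which bonds must change? C6-C5 forms and C3-C1 forms, and the ring oxygen ends up as a bridge in `CO[C:9]1=[CH:7][C@H:6]2[CH2:5][C@H:1](C=O)[C@@H:3]1O2`. C7-C9 rises to a double bond, and C5-C1 drops to a single bond. The reacting atoms make a ring of six atoms at the saddle point, in the exo arrangement with the enal s-cis.

What would you expect from this alone? The forecaster reasoned that the methoxy group pushes electron density into the diene and that the aldehyde pulls it out of the enal. It reasoned that the donation gathers at C3, while the end of the enal that should take it best would be C5. The forecaster argued that joining C3 to C1 pairs the wrong ends and that some of the benefit of polarisation should be lost. The furan ring would also have to give up its special stabilisation on the way, so the forecaster expected a climb somewhat above that of the matched orientation. For the product, the forecaster thought that the exchange of two pi bonds for two sigma bonds should release energy, but that the loss of the ring's stabilisation and the bridged frame would take part of it back.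

Now we need a convention: what follows is electronic energy at ωB97M-V/def2-TZVP on geometries from B3LYP-D3(BJ)/def2-SVP in the gas phase wherever nothing else is named, with each barrier counted from the separated molecules. For this saddle point the calculation finds a barrier in electronic energy above the separated molecules at ωB97M-V/def2-TZVP//B3LYP-D3(BJ)/def2-SVP in the gas phase that comes to 18.1 kcal/mol. On the height of the climb, the blind forecast of 21.0 kcal/mol for the barrier in electronic energy above the separated molecules at ωB97M-V/def2-TZVP//B3LYP-D3(BJ)/def2-SVP in the gas phase lies 2.9 kcal/mol over the calculated value. The product side shows a reaction energy in electronic energy between the separate, relaxed molecules of the two sides at ωB97M-V/def2-TZVP//B3LYP-D3(BJ)/def2-SVP in the gas phase that comes to -18.5 kcal/mol. The blind forecast of -14.0 kcal/mol for the reaction energy in electronic energy between the separate, relaxed molecules of the two sides at ωB97M-V/def2-TZVP//B3LYP-D3(BJ)/def2-SVP in the gas phase lies 4.5 kcal/mol over the calculated value.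

Is that one barrier the only number you can quote? Keep the geometries and change the level: with the saddle point and the minima on both sides kept as optimised at B3LYP-D3(BJ)/def2-SVP, the barrier in electronic energy above the separated molecules in the gas phase comes to 13.7 kcal/mol at B3LYP-D3(BJ)/def2-SVP, 17.1 kcal/mol at B3LYP-D3(BJ)/def2-TZVP, 14.6 kcal/mol at M06-2X/6-31G(d), 17.8 kcal/mol at M06-2X/def2-TZVP and 18.1 kcal/mol at ωB97M-V/def2-TZVP. Taking the shifts one at a time, set against B3LYP-D3(BJ)/def2-SVP, B3LYP-D3(BJ)/def2-TZVP//B3LYP-D3(BJ)/def2-SVP raises the barrier, counted from the separated molecules, by 3.4 kcal/mol, both in electronic energy in the gas phase. Next, set against B3LYP-D3(BJ)/def2-SVP, M06-2X/6-31G(d)//B3LYP-D3(BJ)/def2-SVP moves the barrier, counted from the separated molecules, by 0.9 kcal/mol, which counts as about the same, both in electronic energy in the gas phase. With the other basis, set against B3LYP-D3(BJ)/def2-SVP, M06-2X/def2-TZVP//B3LYP-D3(BJ)/def2-SVP raises the barrier, counted from the separated molecules, by 4.1 kcal/mol, both in electronic energy in the gas phase.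

And a medium around the molecules? In the first model, going from the gas phase to a conductor-like polarizable continuum model of toluene at B3LYP-D3(BJ)/def2-SVP, in electronic energy, moves the barrier, counted from the separated molecules, by 0.7 kcal/mol, which counts as about the same. Likewise, going from the gas phase to the SMD (solvation model based on density) continuum model of toluene at B3LYP-D3(BJ)/def2-SVP, in electronic energy, moves the barrier, counted from the separated molecules, by 1.0 kcal/mol, which counts as about the same. For acetonitrile, going from the gas phase to a conductor-like polarizable continuum model of acetonitrile at B3LYP-D3(BJ)/def2-SVP, in electronic energy, lowers the barrier, counted from the separated molecules, by 1.3 kcal/mol. Finally, going from the gas phase to the SMD (solvation model based on density) continuum model of acetonitrile at B3LYP-D3(BJ)/def2-SVP, in electronic energy, lowers the barrier, counted from the separated molecules, by 1.9 kcal/mol.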